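The reaction as drawn, `[CH:1]#[N+:9][CH2-:8].O=C(C(F)(F)F)[C:3]1=[CH:7]CCC1>>O=C(C(F)(F)F)[C@@:3]12CCC[C@@H:7]1[CH2:8][N:9]=[CH:1]2`, sets N9 between two carbons: C1 carries one hydrogen and a triple bond to N9, and C8 carries two hydrogens. In the three-atom partner `[CH:1]#[N+:9][CH2-:8]`, N9 bears the formal positive charge and C8 the formal negative charge. The other partner, `O=C([C:3]1=[CH:7]CCC1)C(F)(F)F`, contains a five-membered ring with one carbon-carbon double bond. That double bond joins C3 and C7. On C3 sits a carbonyl group, which in turn carries a trifluoromethyl group; on C7 sit one hydrogen and a ring methylene group.

As drawn, from left to right, this step is a 1,3-dipolar cycloaddition of a nitrile ylide to an alkene.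

Two bonds must form, C1-C3 and C8-C7, and C3-C7 drops to a single bond. The product holds two five-membered rings that share one bond. The shared bond is C3-C7. The carbonyl group stays on C3 on both sides of the arrow, C7 keeps its hydrogen, and a double bond joins C1 and N9 in the product, which carries no formal charges. In the product C3 and C7 are both stereocentres, and the drawing gives each a defined configuration.

The setting, unless another is named: electronic energy, B3LYP-D3(BJ)/def2-SVP, the gas phase, with a barrier measured from the complex of the two partners. The bond orders are of Wiberg's kind, in the IAO basis.

Where does the transition state lie? 25% of the stretch of the path in which the bonds change lies before the transition state. How far have the bond changes come there? Judged by how far the bond changes have come at the transition state, 21% on average (under 40% early, over 60% late), the transition state is early; the per cent of the stretch says where it lies on the way, which is another measure.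

The contacts to look at on the way are C1-C3 and C8-C7, and once 25% of the stretch of the path in which the bonds change lies behind, the electronic energy at B3LYP-D3(BJ)/def2-SVP in the gas phase has come to 4.8 kcal/mol above the complex of the two partners; C1-C3 measures 2.57 Å (bond order 0.15), C8-C7 measures 2.35 Å (0.28).

How high is the barrier? The calculation gives a 4.8 kcal/mol barrier at B3LYP-D3(BJ)/def2-SVP in the gas phase, in electronic energy, above the complex of the two partners. Beside it stands a 6.6 kcal/mol barrier at ωB97M-V/def2-TZVP//B3LYP-D3(BJ)/def2-SVP in the gas phase, in electronic energy, above the complex of the two partners.

The transition state has the s-trans shape: the oxygen of the carbonyl group on C3 lies on the side of its bond to C3 away from the double bond C3-C7. The path has a single stage.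

Again C1-C3 and C8-C7 are the bonds to read, and once 99% of the stretch of the path in which the bonds change lies behind, the electronic energy at B3LYP-D3(BJ)/def2-SVP in the gas phase has come to 50.9 kcal/mol below the complex of the two partners; C1-C3 measures 1.71 Å (bond order 0.85), C8-C7 measures 1.58 Å (0.97). The path goes on beyond the point at 99% of that stretch: the energy there is still 8.3 kcal/mol above the minimum at the product end of the path. The step as a whole comes with a reaction energy of -59.2 kcal/mol at B3LYP-D3(BJ)/def2-SVP in the gas phase, in electronic energy, between the minima at the two ends of the path. B3LYP-D3(BJ)/def2-SVP puts this step's reaction energy too high: on the same geometries ωB97M-V/def2-TZVP gives -67.3 kcal/mol.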